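`[N-:3]=[N+:5]=[O:2].C[C:8](CC#N)=[CH2:7]`

Five atoms make up the ring in which the bonds change, O2, N5 and N3 from one molecule and C7 and C8 from the other: `[N-:3]=[N+:5]=[O:2].C[C:8](CC#N)=[CH2:7]>>C[C@@:8]1(CC#N)[O:2][N:5]=[N:3][CH2:7]1`. Nitrous oxide supplies the chain of three atoms, which as drawn has a formal negative charge on the terminal N3, a formal positive charge on the central N5, and O2 at the other end, double-bonded to N5. The alkene has its double bond between C7 and C8. C7 is an unsubstituted methylene end. C8 carries a methyl group and a cyanomethyl group, whose methylene joins it to the cyano group. O2-C8 forms at the substituted carbon and N3-C7 forms at the methylene end, in the same step. C8-C7 drops to a single bond, and O2-N5 drops to a single bond. The product is a ring of five atoms closed by the new bonds: C8 now bears O2 in addition to its two groups, C7 bears N3, and the formal charges on N3 and N5 are gone.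

Of this reaction's class 32 reactions are computed by us and summarised on a card (the numbers of one class's reactions, counted together); each is, as drawn, a 1,3-dipolar cycloaddition of nitrous oxide to an alkene; without exception they pair nitrous oxide with N-allylmaleimide, or a monosubstituted or 1,1-disubstituted alkene; of each the card counts the path that bonds the substituted carbon of the alkene to the oxygen end of the dipole. Measured from the separated molecules, every barrier here is an electronic energy at ωB97M-V/def2-TZVP//B3LYP-D3(BJ)/def2-SVP in the gas phase. With 27.8 kcal/mol as their median, eight of ten of the card's barriers fall between 27.0 kcal/mol and 28.4 kcal/mol. For a member left out, the estimate by the others' median lies 0.6 kcal/mol from its calculated barrier on the mean; it comes within two kcal/mol for 97% of the members. Left out in its turn, this reaction is given 27.8 kcal/mol. Calculated, this reaction's barrier is 28.7 kcal/mol. Against the card's middle eight tenths this barrier lies over the span's upper end. The estimate is 0.9 kcal/mol too low; this miss is larger than the card's mean error, 0.6 kcal/mol. At the saddle point, O2-C8: between 2.11 Å and 2.23 Å in eight of ten of the card's reactions, 2.13 Å by the card's estimate, 2.11 Å in the calculation; N3-C7: between 1.91 Å and 2.01 Å in eight of ten of the card's reactions, 1.97 Å by the card's estimate, 1.98 Å in the calculation.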